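How far does the barrier of this step depend on the calculation, and what should I allow for on the next step like it?

Start from the drawing, with the groups around the reacting atoms: `[H]/N=[C:5](/[CH:9]=[C:6]=C)[N:8](C)C>>[H]/N=[C:5]1/[CH-:9][C:6](=C)[N+:8]1(C)C`. A carbon-nitrogen bond forms and a carbon-carbon double bond becomes a single bond: this step and the other members of its class, steps that start from one molecule, taken from a public data set and computed anew, share this pattern of bonds. For the class it counts which bonds change and which of them share an atom, nothing else in the molecule; no member has more than 10 non-hydrogen atoms.

The reactant is an open chain with no formal charges. C5 has three neighbours: a doubly bonded nitrogen carrying one hydrogen, the dimethylamino nitrogen N8, and C9. N8 bears its two methyl groups and has C5 as its only bonded reacting carbon. C9 carries one hydrogen and begins an allene unit: it is doubly bonded to C6, and C6 is doubly bonded to a terminal methylene group.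

In this step, N8-C6 forms and C9-C6 drops to a single bond. The product holds a new ring of four atoms: N8, C5, C9 and C6. N8 now bears four carbons and a formal positive charge, and C9 bears its one hydrogen and a formal negative charge. Outside the ring, C5 carries the doubly bonded nitrogen and C6 the doubly bonded methylene group.

Geometries from B3LYP-D3(BJ)/def2-SVP; on them electronic energies in the gas phase, barriers from the minimum at the reactant end of the path. At B3LYP/def2-SVP this step's barrier is 35.7 kcal/mol, at B3LYP-D3(BJ)/def2-SVP 34.2 kcal/mol: a move by -1.5 kcal/mol. Its class, 96 steps computed alike, has a median of -0.4 kcal/mol for that change, with eight of ten from -1.3 kcal/mol to +0.4 kcal/mol: this step lies under the lower end of that span. In the median the class hardly moves, by -0.4 kcal/mol: what matters is the allowance; for a next step of this class computed alike, add the class's median to its barrier at B3LYP/def2-SVP and allow 0.9 kcal/mol either way for the barrier at B3LYP-D3(BJ)/def2-SVP: it held in eight of ten or more of these steps. Taken as it is, this step's barrier at B3LYP/def2-SVP misses the one at B3LYP-D3(BJ)/def2-SVP by 1.5 kcal/mol; once the median is added the distance is 1.1 kcal/mol (the sum: 35.3 kcal/mol): outside the allowance. This step belongs to the 96 steps counted.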